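`C[C:4]#[N+:1][O-:7].COc1ccc(C[C:5]#[CH:6])cc1>>COc1ccc(C[c:5]2[o:7][n:1][c:4](C)[cH:6]2)cc1`

`[CH:4]#[N+:1][O-:7].COc1ccc(C[C:5]#[CH:6])cc1>>COc1ccc(C[c:5]2[o:7][n:1][cH:4][cH:6]2)cc1`

Taken from left to right as drawn, each of the two reactions is a 1,3-dipolar cycloaddition of a nitrile oxide to an alkyne.

The single change between the two structures: C4 of the nitrile oxide carries a methyl group in the methyl member and a hydrogen atom in the hydrogen member. On the left-hand side of each reaction stand two separate molecules. One is that nitrile oxide, a chain of C4, N1 and O7, with a triple bond C4-N1, a formal plus charge on N1 and a formal minus charge on O7. The other, the partner in both members, is a terminal alkyne: C6 carries a hydrogen atom, and C5 carries a methylene linker to a para-methoxyphenyl ring. On the right-hand side stands one molecule with a five-membered ring of O7, N1, C4, C6 and C5. Two new bonds close this ring: C4-C6 forms and O7-C5 forms. The triple bonds C4-N1 and C6-C5 of the left-hand side are gone as triple bonds; each pair of atoms remains joined inside the ring. The formal charges on N1 and O7 are gone too. The changed group sits directly on an atom whose bonds change, on both sides. On the left-hand side it is bonded to C4, at the end of the chain opposite O7. On the right-hand side it is still bonded to C4, now a ring atom between N1 and C6.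

A difference of 1.0 kcal/mol or less is too close to call; above that, the lower reaction energy is the more negative or less positive one; the reaction energies compared are electronic ones, for the gas phase; one definition serves both members: right-hand side less left-hand side, taken between the separate, relaxed molecules of the two sides; the structures of reactants and products were optimised once, at B3LYP-D3(BJ)/def2-SVP, and both levels use them.

At M06-2X/def2-TZVP the reaction energy of the methyl member is -81.3 kcal/mol and that of the hydrogen member -83.1 kcal/mol: the hydrogen member is lower in reaction energy by 1.8 kcal/mol.

At ωB97M-V/def2-TZVP, -86.5 kcal/mol is computed as the reaction energy of the methyl member, -87.1 kcal/mol as that of the hydrogen member: a difference of 0.6 kcal/mol, too close to call.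

The hydrogen member's reaction energy less the methyl member's equals the energy of an exchange on paper, in which the hydrogen member's reaction runs forwards and the methyl member's backwards.

As the level changes, the methyl member's reaction energy shifts by -5.2 kcal/mol, the hydrogen member's by -4.0 kcal/mol; the difference was -1.8 kcal/mol and becomes -0.6 kcal/mol: a change of 1.2 kcal/mol.

From 172 reactions of this class 245 pairs were formed and counted: this change of level shifts a reaction energy by 4.9 kcal/mol and the difference within a pair by 0.2 kcal/mol, median sizes; in eight pairs out of ten the difference changes by at most 0.6 kcal/mol; for the 154 pairs that can be ranked at M06-2X/def2-TZVP, the ranking at ωB97M-V/def2-TZVP is the same in 141, reversed in none and too close to call in 13; this pair is one of the pairs counted for the class.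

Given a further pair from this class, carry the difference at M06-2X/def2-TZVP over unchanged; eight times out of ten the difference at ωB97M-V/def2-TZVP lies within 0.6 kcal/mol of that; of the 154 ranked pairs the ranking survives in 141; single reaction energies are shifted at least twice as much, 4.9 kcal/mol against 0.2 kcal/mol in the median; the accuracy of either level is not what these counts test.

In this pair the difference changes by 1.2 kcal/mol, outside the rule's 0.6 kcal/mol; and a ranking is possible at M06-2X/def2-TZVP (the hydrogen member lower) but not at ωB97M-V/def2-TZVP.

How often such an estimate holds was counted on some computed cases of the class; for further cases it may hold less often.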